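In `C/[N+:8]([CH2-:6])=[CH:5]\C#N.C[C:7]#[C:4]C=O>>C[N:8]1[CH2:6][C:4](C=O)=[C:7](C)[C@H:5]1C#N` the bonds to be made are C5-C7 and C6-C4, and the C7-C4 triple bond of the alkyne is a double bond in the product. As drawn, from left to right, this step is a 1,3-dipolar cycloaddition of an azomethine ylide to an alkyne. The ylide `[CH2-:6]/[N+:8](C)=[CH:5]/C#N` has a reacting core of three atoms in a chain, C6, N8 and C5. C6 is a methylene end with two hydrogens and the formal negative charge, and it is singly bonded to N8. N8 carries a methyl group and the formal positive charge, and it is doubly bonded to C5. C5 is the other end of the chain and bears one hydrogen and a cyano group. The alkyne `C[C:7]#[C:4]C=O` has no hydrogen on either triply bonded carbon: C7 bears a methyl group and C4 bears a formyl group. Its two ends are different, and the labels say how the partners meet. The cyano-bearing end of the ylide, C5, is joined to the methyl-bearing carbon, C7, and the methylene end, C6, is joined to the formyl-bearing carbon, C4. In the product `C[C:7]1=[C:4](C=O)[CH2:6][N:8](C)[C@@H:5]1C#N` a five-membered ring closes through N8, C6, C4, C7 and C5, and no atom carries a formal charge. N8 has three single bonds in this ring system, one of them to its methyl group. C5 is a stereocentre, with its hydrogen and cyano group on the ring, and the formyl and methyl groups stand on the ring double bond. Both barriers are electronic energies in the gas phase, counted from the complex of the two partners, on geometries from B3LYP-D3(BJ)/def2-SVP. The barriers here count from the complex to which the two molecules first bind: at M06-2X/def2-TZVP it lies 8.4 kcal/mol below them, and from them the barrier would read -1.8 kcal/mol, a negative number. The barrier of this step: 6.6 kcal/mol at M06-2X/def2-TZVP; 6.4 kcal/mol at ωB97M-V/def2-TZVP; the move, -0.2 kcal/mol. In its class, 137 steps computed alike, the same change comes to -0.5 kcal/mol in the median and to between -0.9 kcal/mol and -0.2 kcal/mol in eight of ten: this step lies at the upper edge of that span. For a next step of this class computed alike: add the class's median to the barrier at M06-2X/def2-TZVP and allow for 0.4 kcal/mol: in eight of ten or more of these steps the sum lay that near the barrier at ωB97M-V/def2-TZVP. On this step itself 6.6 kcal/mol with the median added gives 6.1 kcal/mol, 0.3 kcal/mol from the 6.4 kcal/mol at ωB97M-V/def2-TZVP: within that allowance; with nothing added the two barriers lie 0.2 kcal/mol apart; this step is itself among the 137 steps counted.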